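`COc1cccc([CH2:5][C:4](=[O:9])[N-:7][Cl:1])c1`

Notes on one saddle point, starting from the drawing. The carbon C4 carries the oxygen O9, the nitrogen N7 and the methylene carbon C5. N7 holds the formal negative charge and also the chlorine Cl1. C5 sits on a benzene ring, and a methoxy group stands meta to it on that ring.

As drawn: `COc1cccc([CH2:5][C:4](=[O:9])[N-:7][Cl:1])c1>>COc1cccc([CH2:5][N:7]=[C:4]=[O:9])c1.[Cl-:1]`

Reading across the arrow, C5-N7 forms, C5-C4 breaks and N7-Cl1 breaks. C4-N7 rises to a double bond. Cl1 ends up as a free chloride ion, and N7 ends up between C5 and C4.

The step drawn here, read from left to right, is a Hofmann rearrangement of an N-haloamide anion to an isocyanate and a halide ion.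

What should the climb cost, from the structures alone? The forecaster reasoned that the meta methoxy group would have a small effect on the migrating carbon. The forecaster thought C5 would migrate like a simple alkyl group. It reasoned that an anion of this kind would rearrange readily once formed. The forecaster expected the polar medium to stabilise the departing chloride. For the overall step, the forecaster reasoned that losing the weak nitrogen-chlorine bond and gaining the isocyanate unit would release energy.

Now for the conventions of these notes: energies are given in electronic energy at ωB97M-V/def2-TZVP//B3LYP-D3(BJ)/ma-def2-SVP (with p functions on hydrogen) in a conductor-like polarizable continuum model of water, unless something else is named, and a barrier is counted from the reactant at its lowest located minimum; the geometries were optimised in that medium too.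

The calculation gives a 21.6 kcal/mol barrier in electronic energy above the reactant at its lowest located minimum at ωB97M-V/def2-TZVP//B3LYP-D3(BJ)/ma-def2-SVP (with p functions on hydrogen) in a conductor-like polarizable continuum model of water.

The blind forecast of 22.0 kcal/mol for the barrier in electronic energy above the reactant at its lowest located minimum at ωB97M-V/def2-TZVP//B3LYP-D3(BJ)/ma-def2-SVP (with p functions on hydrogen) in a conductor-like polarizable continuum model of water lies 0.4 kcal/mol over the calculated value and counts as a hit.

Next, the ladder of energy kinds, one rung at a time. Zero-point energy brings a 19.8 kcal/mol barrier in electronic energy with zero-point energy above the reactant at its lowest located minimum at ωB97M-V/def2-TZVP//B3LYP-D3(BJ)/ma-def2-SVP (with p functions on hydrogen) in a conductor-like polarizable continuum model of water.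

The enthalpy of activation is the enthalpy of the saddle point minus the enthalpy of the reactant. The enthalpy rung stands at a 20.1 kcal/mol barrier in enthalpy above the reactant at its lowest located minimum at ωB97M-V/def2-TZVP//B3LYP-D3(BJ)/ma-def2-SVP (with p functions on hydrogen) in a conductor-like polarizable continuum model of water.

Free energy comes in as a 19.5 kcal/mol barrier in free energy (harmonic, 1 atm) above the reactant at its lowest located minimum at ωB97M-V/def2-TZVP//B3LYP-D3(BJ)/ma-def2-SVP (with p functions on hydrogen) in a conductor-like polarizable continuum model of water. The treatment of the low modes gives a 19.4 kcal/mol barrier in free energy (low modes after Grimme, 1 atm) above the reactant at its lowest located minimum at ωB97M-V/def2-TZVP//B3LYP-D3(BJ)/ma-def2-SVP (with p functions on hydrogen) in a conductor-like polarizable continuum model of water. The other standard state has a 19.5 kcal/mol barrier in free energy (harmonic, 1 M) above the reactant at its lowest located minimum at ωB97M-V/def2-TZVP//B3LYP-D3(BJ)/ma-def2-SVP (with p functions on hydrogen) in a conductor-like polarizable continuum model of water. With the low modes treated, that standard state has a 19.4 kcal/mol barrier in free energy (low modes after Grimme, 1 M) above the reactant at its lowest located minimum at ωB97M-V/def2-TZVP//B3LYP-D3(BJ)/ma-def2-SVP (with p functions on hydrogen) in a conductor-like polarizable continuum model of water.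

Now the same structures under other functionals.

On the geometries optimised at B3LYP-D3(BJ)/ma-def2-SVP (with p functions on hydrogen), the saddle point's and those of the minima on both sides, the barrier in electronic energy above the reactant at its lowest located minimum in a conductor-like polarizable continuum model of water comes to 13.8 kcal/mol at B3LYP-D3(BJ)/ma-def2-SVP (with p functions on hydrogen), 21.6 kcal/mol at M06-2X/def2-TZVP, 19.3 kcal/mol at PBE0-D3(BJ)/def2-TZVP, 20.7 kcal/mol at ωB97X-D/def2-TZVP and 21.6 kcal/mol at ωB97M-V/def2-TZVP.

The medium comes last.

Going from the gas phase to a conductor-like polarizable continuum model of dichloromethane at B3LYP-D3(BJ)/ma-def2-SVP (with p functions on hydrogen), both on the geometries optimised in a conductor-like polarizable continuum model of water, in electronic energy, lowers the barrier, counted from the reactant at its lowest located minimum, by 4.1 kcal/mol.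

Beside that, going from the gas phase to a conductor-like polarizable continuum model of acetonitrile at B3LYP-D3(BJ)/ma-def2-SVP (with p functions on hydrogen), both on the geometries optimised in a conductor-like polarizable continuum model of water, in electronic energy, lowers the barrier, counted from the reactant at its lowest located minimum, by 4.9 kcal/mol.

The third continuum completes the set: going from the gas phase to a conductor-like polarizable continuum model of water at B3LYP-D3(BJ)/ma-def2-SVP (with p functions on hydrogen), both on the geometries optimised in a conductor-like polarizable continuum model of water, in electronic energy, lowers the barrier, counted from the reactant at its lowest located minimum, by 5.0 kcal/mol.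

And where does the step lead?

The path has a reaction energy in electronic energy between the minima at the two ends of the path at ωB97M-V/def2-TZVP//B3LYP-D3(BJ)/ma-def2-SVP (with p functions on hydrogen) in a conductor-like polarizable continuum model of water that comes to -36.1 kcal/mol.

The geometry's own level has a reaction energy in electronic energy between the minima at the two ends of the path at B3LYP-D3(BJ)/ma-def2-SVP (with p functions on hydrogen) in a conductor-like polarizable continuum model of water that comes to -43.3 kcal/mol.

The separated species have a reaction energy in electronic energy between the separate, relaxed molecules of the two sides at ωB97M-V/def2-TZVP//B3LYP-D3(BJ)/ma-def2-SVP (with p functions on hydrogen) in a conductor-like polarizable continuum model of water that comes to -33.0 kcal/mol.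

The blind forecast of -31.0 kcal/mol for the reaction energy in electronic energy between the separate, relaxed molecules of the two sides at ωB97M-V/def2-TZVP//B3LYP-D3(BJ)/ma-def2-SVP (with p functions on hydrogen) in a conductor-like polarizable continuum model of water lies 2.0 kcal/mol over the calculated value and counts as a hit.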